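`CC(C)(CC#N)[c:1]1[n:8][s:6][c:7](=O)[o:2]1>>CC(C)(CC#N)[C:1]#[N+:8][S-:6].O=[C:7]=[O:2]`

`CC(=O)C(C)(C)[c:1]1[n:8][s:6][c:7](=O)[o:2]1>>CC(=O)C(C)(C)[C:1]#[N+:8][S-:6].O=[C:7]=[O:2]`

One class holds both reactions shown: taken from left to right as drawn, either one is a loss of carbon dioxide from a 1,3,4-oxathiazol-2-one to a nitrile sulfide.

The cyanomethyl member and the acetyl member share one core on the left-hand side: a five-membered ring of C1, N8, S6, C7 and O2, with a carbonyl oxygen outside the ring on C7 and, on C1, a carbon that carries two methyl groups. On the right-hand side of each stand two separate molecules: carbon dioxide, which holds C7 and O2, and an open chain of C1, N8 and S6 with a positive formal charge on N8 and a negative one on S6. In both reactions C1-O2 breaks and S6-C7 breaks, and the ring is gone on the right-hand side. That side has a triple bond between C1 and N8 and a double bond between C7 and O2, and the ring as drawn has neither. The one group that is changed is the third substituent on the carbon attached to C1: a cyanomethyl group in the cyanomethyl member, an acetyl group in the acetyl member. Between this group and C1 stands that one carbon, on both sides of both reactions; the atoms whose bonds change lie beyond it.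

What is compared throughout is the electronic reaction energy at B3LYP-D3(BJ)/def2-SVP; right-hand side less left-hand side, taken between the separate, relaxed molecules of the two sides: that is either member's reaction energy; the same structures, those optimised in the gas phase, are used in both media; a difference of 1.0 kcal/mol or less is too close to call; above that, the lower reaction energy is the more negative or less positive one. In the gas phase the cyanomethyl member shows a reaction energy of 17.6 kcal/mol, the acetyl member one of 16.4 kcal/mol; the two differ by 1.2 kcal/mol, with the acetyl member the lower. The reaction energies in a conductor-like polarizable continuum model of toluene are 15.8 kcal/mol (the cyanomethyl member) and 15.0 kcal/mol (the acetyl member): too close to call, the difference being 0.8 kcal/mol. The difference, the acetyl member's reaction energy less the cyanomethyl member's, is what a formal exchange would cost or give: the acetyl member's reaction forwards together with the cyanomethyl member's backwards. The cyanomethyl member's reaction energy shifts by -1.8 kcal/mol between the gas phase and the conductor-like model of toluene; the acetyl member's shifts by -1.4 kcal/mol; the difference reads -1.2 kcal/mol in the gas phase and -0.8 kcal/mol in the conductor-like model of toluene and so changes by 0.4 kcal/mol. Within the class (189 counted pairs from 157 reactions), by size, reaction energies shift by 1.2 kcal/mol in the median and differences change by 0.2 kcal/mol; eight in ten differences change by no more than 0.4 kcal/mol; for the 50 pairs that can be ranked in the gas phase, the ranking in the conductor-like model of toluene is the same in 37, reversed in none and too close to call in 13; that count includes this pair. For a pair of the class that was not counted, take the difference as it stands in the gas phase and use that value in the conductor-like model of toluene: eight pairs out of ten stay within 0.4 kcal/mol; the ranking is kept in 37 of 50 ranked pairs; single reaction energies are shifted at least twice as much, 1.2 kcal/mol against 0.2 kcal/mol in the median; the accuracy of the continuum model is not what these counts test. In this pair the difference changes by 0.4 kcal/mol, within the rule's 0.4 kcal/mol; the ranking that can be given in the gas phase, with the acetyl member lower, is too close to call in the conductor-like model of toluene.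

How often such an estimate holds was counted on some computed cases of the class; for further cases it may hold less often.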